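The ring of atoms in which the bonds change is what I look at first, so here is the reaction as drawn: `C=C[C:2]#[N+:4][O-:1].O=[N+]([O-])/[CH:8]=[CH:7]/C(F)(F)F>>C=C[C:2]1=[N:4][O:1][C@H:8]([N+](=O)[O-])[C@H:7]1C(F)(F)F`. At the saddle point the reacting atoms form a ring of five atoms. Going round it, they are C2, N4 and O1 from the nitrile oxide, then C8 and C7 from the alkene.

Take the left-hand partners one at a time. The nitrile oxide has a vinyl group on C2, a triple bond from C2 to N4, a formal plus charge on N4 and a formal minus charge on O1. The alkene carries a nitro group on C8 and a trifluoromethyl group on C7, and these two groups are drawn trans across the double bond.

The product drawing tells me how the ends pair up. O1 is joined to C8, the carbon with the nitro group, and C2 is joined to C7, the carbon with the trifluoromethyl group. So C2-C7 forms, O1-C8 forms, and a five-membered ring closes. In the same step, C2-N4 drops to a double bond and C7-C8 drops to a single bond. N4 and O1 are drawn neutral in the product, with a single line between them, as in the nitrile oxide.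

The rest of the molecule comes through as drawn. The vinyl group stays on C2, so its double bond now stands next to the ring's carbon-nitrogen double bond. The nitro group stays on C8 and the trifluoromethyl group on C7. Each of these two ring carbons keeps its one hydrogen and is drawn as a stereocentre. No hydrogen moves.

Each number in a solvent rests on single points at the gas-phase geometries, in electronic energy at B3LYP-D3(BJ)/def2-SVP, and is set against the gas phase; the barrier is counted from the complex of the two partners; up to 0.5 kcal/mol counts as about the same. The calculation finds a barrier of 12.4 kcal/mol in the gas phase. For acetonitrile, the conductor-like model raises the barrier by 0.4 kcal/mol; SMD raises it by 0.7 kcal/mol: the first counts as about the same as in the gas phase. For toluene, the conductor-like model raises the barrier by 0.2 kcal/mol; SMD raises it by 0.8 kcal/mol: the first counts as about the same as in the gas phase. Acetonitrile and toluene leave the barrier 0.2 kcal/mol apart, which counts as about the same, both in the conductor-like model. Charges are IAO charges. The labelled atoms are C2, N4 and O1 of the nitrile oxide and C7 and C8 of the alkene, and at them C2-C7 and O1-C8 form, C2-N4 drops to a double bond and C7-C8 drops to a single bond. Signs aside, the labelled atoms bear about as much charge at the transition state as at the reactant end of the path: within 0.10 e. In every 100 of the 8,461 steps computed alike whose labelled atoms bear about as much charge, signs aside, at the transition state, within 0.10 e, acetonitrile in the conductor-like model lowers the barrier in 54, raises it in 13 and leaves it about the same in 33: this step belongs to the 33 with about the same barrier; in SMD acetonitrile raises this step's barrier.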